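`CCCC[C:1]#[CH:2].C[BH:8]C`

A butyl chain sits on C1 of the triple bond, and C2 at the chain's far end of that bond carries a single hydrogen. In the other partner, B8 bears two methyl groups and H8. The step as drawn is `CCCC[C:1]#[CH:2].C[BH:8]C>>CCCC[C:1](=[CH2:2])[B:8](C)C`. Two bonds form, C1-B8 and C2-H8, and B8-H8 breaks.

As drawn, from left to right, this step is a hydroboration of an alkyne by a free monomeric borane, boron and hydrogen adding to one side over four centres.

How hard should this be? The forecaster reasoned that the empty boron orbital would interact strongly with the triple bond. The forecaster judged that the hydrogen transfer would cost little strain-free effort in so compact an arrangement. It expected a penalty on top, since boron would be bonding to the carbon that bears the butyl chain and would meet that chain with its methyl groups.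

And how much energy should the step release? The forecaster reasoned that exchanging the triple bond and the boron-hydrogen bond for a double bond and two new single bonds would be exothermic. It expected some further stabilization from conjugation between the empty boron orbital and the new double bond.

What, then, is the barrier? What follows is electronic energy at ωB97M-V/def2-TZVP on geometries from B3LYP-D3(BJ)/def2-SVP in the gas phase wherever nothing else is named, with each barrier counted from the separated molecules. The saddle point stands at a barrier of 2.1 kcal/mol in electronic energy above the separated molecules at ωB97M-V/def2-TZVP//B3LYP-D3(BJ)/def2-SVP in the gas phase. The blind forecast of 11.0 kcal/mol for the barrier in electronic energy above the separated molecules at ωB97M-V/def2-TZVP//B3LYP-D3(BJ)/def2-SVP in the gas phase came out 8.9 kcal/mol too high.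

Does that figure depend on the kind of energy? Next in line comes a barrier of 4.0 kcal/mol in electronic energy with zero-point energy above the separated molecules at ωB97M-V/def2-TZVP//B3LYP-D3(BJ)/def2-SVP in the gas phase. Then follows a barrier of 3.2 kcal/mol in enthalpy above the separated molecules at ωB97M-V/def2-TZVP//B3LYP-D3(BJ)/def2-SVP in the gas phase.

The free energy of activation is the difference in free energy between the transition state and its starting point, the quantity that enters the rate constant. The harmonic treatment yields a barrier of 16.0 kcal/mol in free energy (harmonic, 1 atm) above the separated molecules at ωB97M-V/def2-TZVP//B3LYP-D3(BJ)/def2-SVP in the gas phase. Treating the low modes differently yields a barrier of 16.4 kcal/mol in free energy (low modes after Grimme, 1 atm) above the separated molecules at ωB97M-V/def2-TZVP//B3LYP-D3(BJ)/def2-SVP in the gas phase. A change of standard state brings a barrier of 14.1 kcal/mol in free energy (harmonic, 1 M) above the separated molecules at ωB97M-V/def2-TZVP//B3LYP-D3(BJ)/def2-SVP in the gas phase, and with the low modes treated as before, a barrier of 14.6 kcal/mol in free energy (low modes after Grimme, 1 M) above the separated molecules at ωB97M-V/def2-TZVP//B3LYP-D3(BJ)/def2-SVP in the gas phase.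

Where does the count start? The two partners also form a complex at the reactant end of the path. From that minimum the calculation finds a barrier of 6.3 kcal/mol in electronic energy above the complex of the two partners at ωB97M-V/def2-TZVP//B3LYP-D3(BJ)/def2-SVP in the gas phase. The same zero carries a barrier of 8.8 kcal/mol in free energy (low modes after Grimme, 1 atm) above the complex of the two partners at ωB97M-V/def2-TZVP//B3LYP-D3(BJ)/def2-SVP in the gas phase. Counted from the complex of the two partners the barrier in electronic energy at B3LYP-D3(BJ)/def2-SVP in the gas phase is 4.8 kcal/mol higher than counted from the separated molecules. One caution: in a basis of this size each partner borrows the other's basis functions once the two are close, which lowers the complex and the transition state by a few kcal/mol against the separated molecules (basis-set superposition).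

Where does the step lead? The path ends with a reaction energy of -42.9 kcal/mol in electronic energy between the minima at the two ends of the path at ωB97M-V/def2-TZVP//B3LYP-D3(BJ)/def2-SVP in the gas phase. Beside it stands a reaction energy of -45.4 kcal/mol in electronic energy between the minima at the two ends of the path at B3LYP-D3(BJ)/def2-SVP in the gas phase. The step also carries a reaction energy of -47.5 kcal/mol in electronic energy between the separate, relaxed molecules of the two sides at ωB97M-V/def2-TZVP//B3LYP-D3(BJ)/def2-SVP in the gas phase. The blind forecast of -40.0 kcal/mol for the reaction energy in electronic energy between the separate, relaxed molecules of the two sides at ωB97M-V/def2-TZVP//B3LYP-D3(BJ)/def2-SVP in the gas phase came out 7.5 kcal/mol too high.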